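I start with the drawing. The reactant is `C=[C:9]=[N+:6]([C-:5]=C)[CH2:7]O`. N6 carries a formal positive charge and three carbon neighbours. C9 is double-bonded to N6 and also to a terminal methylene, so it is the middle atom of a cumulated unit. C5 carries the formal negative charge and is double-bonded to its own terminal methylene. C7 is a methylene group bearing a hydroxyl group, attached to N6 by a single bond.

Now the product, `C=[C:9]([N:6]=[C:5]=C)[CH2:7]O`. C7 sits on C9. N6 has two carbon neighbours and the formal charges are gone. I read off the changes. C7-N6 breaks. C7-C9 forms. So the hydroxymethyl group shifts from nitrogen to the neighbouring carbon. C9-N6 drops to a single bond. N6-C5 rises to a double bond, and the cumulated unit now runs through C5.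

What does the saddle point look like? C7, N6 and C9 make a three-membered ring of reacting atoms there. C5 lies outside that ring, and so does the N6-C5 bond that changes.

The geometries come next. The saddle point and the minima on both sides were optimised at B3LYP-D3(BJ)/def2-SVP in the gas phase. All other levels are single points on those structures. Before any energy I fix the convention: energies are given in electronic energy at B3LYP-D3(BJ)/def2-SVP in the gas phase, unless something else is named, and a barrier is counted from the minimum at the reactant end of the path.

How high is the barrier, and how does the number differ from level to level? For this shift of C7, on the geometries optimised at B3LYP-D3(BJ)/def2-SVP, the saddle point's and those of the minima on both sides, the barrier in electronic energy above the minimum at the reactant end of the path in the gas phase comes to 33.5 kcal/mol at B3LYP-D3(BJ)/def2-SVP, 33.6 kcal/mol at B3LYP/def2-SVP, 40.0 kcal/mol at M06-2X/def2-TZVP and 41.2 kcal/mol at ωB97M-V/def2-TZVP.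

What about the reaction energy? The geometry's own level yields a reaction energy in electronic energy between the minima at the two ends of the path at B3LYP-D3(BJ)/def2-SVP in the gas phase that comes to -63.2 kcal/mol. With the dispersion term left out I find a reaction energy in electronic energy between the minima at the two ends of the path at B3LYP/def2-SVP//B3LYP-D3(BJ)/def2-SVP in the gas phase that comes to -62.7 kcal/mol. The next level in line has a reaction energy in electronic energy between the minima at the two ends of the path at M06-2X/def2-TZVP//B3LYP-D3(BJ)/def2-SVP in the gas phase that comes to -66.2 kcal/mol. The remaining one has a reaction energy in electronic energy between the minima at the two ends of the path at ωB97M-V/def2-TZVP//B3LYP-D3(BJ)/def2-SVP in the gas phase that comes to -66.8 kcal/mol.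

Now the shifts in the barrier, in the same order of levels. For the dispersion term, at B3LYP-D3(BJ)/def2-SVP, in electronic energy, the D3(BJ) dispersion term moves the barrier, counted from the minimum at the reactant end of the path, by 0.0 kcal/mol, which counts as about the same. Then the next level: set against B3LYP-D3(BJ)/def2-SVP, M06-2X/def2-TZVP//B3LYP-D3(BJ)/def2-SVP raises the barrier, counted from the minimum at the reactant end of the path, by 6.5 kcal/mol, both in electronic energy in the gas phase. And the remaining one: set against B3LYP-D3(BJ)/def2-SVP, ωB97M-V/def2-TZVP//B3LYP-D3(BJ)/def2-SVP raises the barrier, counted from the minimum at the reactant end of the path, by 7.7 kcal/mol, both in electronic energy in the gas phase.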